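How high is the barrier of this ether's rearrangement, and how far have its bonds moved at the transition state?

Start from what the forecaster could see: the structures and the bonds that change, and no number of the calculation. The step, with labels on the reacting atoms, is `CC(=O)OC[c:2]1[c:8]([O:5][CH2:7][CH:3]=[CH2:9])cc[cH:11][cH:10]1>>CC(=O)OC[C@@:2]1([CH2:9][CH:3]=[CH2:7])[C:8](=[O:5])C=C[CH:11]=[CH:10]1`. The step drawn here, read from left to right, is a Claisen-type [3,3]-sigmatropic rearrangement of an allyl vinyl or allyl aryl ether, sulfide or amine.

Read the drawing slowly. In the reactant, the six-membered carbon ring carries the acetoxymethyl group on C2 and the ether oxygen O5 on the neighbouring C8. O5 is bonded to C7, C7 to C3, and C3 doubly to C9. In the product, C9 is bonded to C2, which keeps the acetoxymethyl group and so becomes quaternary. C8 now bears O5 as a ketone. C2-C9 forms and O5-C7 breaks. C8-O5 rises to a double bond, C7-C3 rises to a double bond, and C3-C9 drops to a single bond.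

The forecaster reasoned that the oxygen lone pairs and the polarized carbon-oxygen bond would lower the barrier against an all-carbon analogue. It expected the acetoxymethyl group and the quaternary centre being made at C2 to raise the barrier a little. The forecaster concluded that the barrier would be a single figure drawn from these two pulls. The forecaster reasoned that the ring could not regain its lost stabilization by tautomerization, and that the step would pay the full dearomatization cost. That cost should shift the transition state somewhat toward product. The forecaster argued that both partial bonds would stay long in a concerted shift, and that the transition state would be central. It expected C2-C9 to be the longer of the two partial bonds, with oxygen as the leaving atom.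

Now for the calculation, one item at a time. What follows is electronic energy at ωB97M-V/def2-TZVP on geometries from B3LYP-D3(BJ)/def2-SVP in the gas phase wherever nothing else is named, with each barrier counted from the minimum at the reactant end of the path. For this step the calculation gives a barrier of 39.1 kcal/mol in electronic energy above the minimum at the reactant end of the path at ωB97M-V/def2-TZVP//B3LYP-D3(BJ)/def2-SVP in the gas phase. The blind forecast of 31.0 kcal/mol for the barrier in electronic energy above the minimum at the reactant end of the path at ωB97M-V/def2-TZVP//B3LYP-D3(BJ)/def2-SVP in the gas phase came out 8.1 kcal/mol too low. The step as a whole carries a reaction energy in electronic energy between the minima at the two ends of the path at ωB97M-V/def2-TZVP//B3LYP-D3(BJ)/def2-SVP in the gas phase that comes to 11.2 kcal/mol.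

Turn next to the geometry. At the saddle point, O5, C7, C3, C9, C2 and C8 lie in a ring of six atoms with the chair shape. The ether bond O5-C7 begins with an O5-C7 distance of 1.43 Å at the reactant end of the path. The optimised saddle point has an O5-C7 distance of 2.17 Å at the transition state. The forecast of 2.05 Å for O5-C7 came out 0.12 Å too short, which counts as a hit. The new bond C2-C9 ends the path with a C2-C9 distance of 1.58 Å at the product end of the path. The optimised saddle point has a C2-C9 distance of 2.26 Å at the transition state. The forecast of 2.25 Å for C2-C9 came out 0.01 Å too short, which counts as a hit.

Lengths alone leave open how far each bond has travelled. The charges are IAO charges and the bond orders are of Wiberg's kind, in the IAO basis, at B3LYP-D3(BJ)/def2-SVP. The saddle point carries a bond order of 0.33 for C2-C9 at the transition state and a bond order of 0.27 for O5-C7. The new carbonyl and the new alkene bond stand with a bond order of 1.45 for C8-O5 and a bond order of 1.52 for C7-C3. Their neighbours in the ring of six atoms show a bond order of 1.43 for C3-C9 and a bond order of 1.15 for C2-C8. Further round the carbon ring, the computed structure has a bond order of 1.25 for C10-C2 and a bond order of 1.58 for C11-C10.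

Put the two main bonds on a common scale: C2-C9 stands at 36% of its change in bond order, and O5-C7 stands at 71% of its change in bond order. Along the path O5-C7 changes before C2-C9, and the path runs in one stage. The two forming and breaking bonds have made 54% of their change in bond order on average at the transition state. The blind forecast that the transition state would be central holds: this is a central transition state.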